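Student: For this step between a triamine and methanimine, how far apart do the barriers from two kinds of calculation lie, and what should I allow for on a next step of the same kind?

Tutor: Start with the groups, read from the drawing: `N/[CH:1]=[C:4](/N)[CH2:6]N.[NH:9]=[CH2:8]>>N[CH:1]([CH2:8][NH2:9])/[C:4](N)=[CH:6]\N`. The triamine is a chain of three carbons, with C1 and C4 joined by a double bond and C6, a methylene carbon, joined to C4. An amino group sits on each of these three carbons. C1 bears one hydrogen besides its amino group, C4 bears none, and C6 bears two, one of them the named H6. Methanimine holds a double bond between C8 and N9; C8 is a bare methylene end with two hydrogens, and N9 bears one hydrogen. What is called its class here: steps of two public data sets, computed anew, whose bonds form, break and change in order between the same elements and in the same pattern as this one's.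

Now the changes between the named atoms. C8-C1 forms, joining the imine carbon to the hydrogen-bearing end of the double bond. C6-H6 breaks and N9-H6 forms, which carries the hydrogen from carbon to the imine nitrogen. Three bonds change their order: C4-C1 drops to a single bond, C6-C4 rises to a double bond, and C8-N9 drops to a single bond. At the saddle point the reacting atoms form a ring of six atoms: C1, C4, C6, H6, N9 and C8. In the product the double bond stands between C4 and C6. C1 now bears a hydrogen, its amino group and a new aminomethyl branch made of C8 and N9, and N9 is an amino nitrogen with two hydrogens, one of them the former H6.

The geometries come from B3LYP-D3(BJ)/def2-SVP; the barriers, electronic energies in the gas phase, count from the separated molecules. Between M06-2X/def2-TZVP and ωB97M-V/def2-TZVP this step's barrier moves by +1.6 kcal/mol: from 27.6 kcal/mol to 29.2 kcal/mol. The class's own record, 52 steps computed alike: a median move of +1.4 kcal/mol, eight of ten from +0.3 kcal/mol to +2.1 kcal/mol: this step lies inside that span. Add the class's median to a barrier at M06-2X/def2-TZVP: in eight of ten or more of these steps the sum lay within 1.1 kcal/mol of the barrier at ωB97M-V/def2-TZVP; on a next step of the class allow for as much. For this step the sum is 29.0 kcal/mol and the barrier at ωB97M-V/def2-TZVP 29.2 kcal/mol: 0.2 kcal/mol apart, within the allowance; with nothing added the two barriers lie 1.6 kcal/mol apart; this step is itself among the 52 steps counted.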